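A: Take `C[B:7](C)[C@@H:4]1[CH:5]=[CH:8][CH:6]=[C:9]1c1ccco1`: when the dimethylboryl group leaves C4 of this five-membered carbon ring, which neighbour receives it, C5 or C9, and what barrier goes with each choice?

B: Walk me round the ring before we talk about boron moving.

A: B7 sits on C4, which also bears one hydrogen. C4 has two ring neighbours. C5 bears a hydrogen and is double-bonded to C8; C9 bears the furan ring and is double-bonded to C6. C8 and C6 are joined by a single bond, which completes the ring of five carbons.

B: So boron has a neighbour on each side, one plain and one carrying the substituent. What changes on each route?

A: I name the routes by where boron goes relative to the furan ring, which is the group in both names. The shift away from the group runs `C[B:7](C)[C@@H:4]1[CH:5]=[CH:8][CH:6]=[C:9]1c1ccco1>>C[B:7](C)[C@H:5]1[CH:4]=[C:9](c2ccco2)[CH:6]=[CH:8]1`. B7-C4 breaks and B7-C5 forms. C4-C9 rises to a double bond and C8-C6 rises to a double bond; C5-C8 drops to a single bond and C6-C9 drops to a single bond. The product is `C[B:7](C)[C@@H:5]1[CH:8]=[CH:6][C:9](c2ccco2)=[CH:4]1`, with boron on C5 and the furan ring still on C9.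

B: And the other route?

A: The shift onto the substituted carbon runs `C[B:7](C)[C@@H:4]1[CH:5]=[CH:8][CH:6]=[C:9]1c1ccco1>>C[B:7](C)[C@:9]1(c2ccco2)[CH:4]=[CH:5][CH:8]=[CH:6]1`. B7-C4 breaks here too, and B7-C9 forms. C4-C5 rises to a double bond and C6-C8 rises to a double bond; C9-C6 drops to a single bond and C8-C5 drops to a single bond. In the product, `C[B:7](C)[C:9]1(c2ccco2)[CH:4]=[CH:5][CH:8]=[CH:6]1`, C9 carries both boron and the furan ring.

B: Each path then forms one bond and breaks one, and they share the bond that breaks. Three questions stay open. How do the two bonds to boron compare at each transition state? How high is each barrier from the shared reactant? And what sets the two transition states apart?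

A: One convention before we look at the saddle points: the bond orders are of Wiberg's kind, in the IAO basis and the charges are IAO charges, at B3LYP-D3(BJ)/def2-SVP. Now the saddle point on the way to C5. B7-C5 at the transition state of the shift away from the group path, 1.76 Å, and B7-C4, 1.79 Å, are about the same.

B: Where does the charge sit there?

A: The optimised structure has a charge of 0.27 e on B7 at the transition state of the shift away from the group path, with a charge of -0.19 e on C4 and a charge of -0.20 e on C5.

B: The same two questions for the route to C9.

A: B7-C4 at the transition state of the shift onto the substituted carbon path, 1.92 Å, is longer than B7-C9, 1.75 Å. That saddle point carries a charge of 0.30 e on B7 at the transition state of the shift onto the substituted carbon path, with a charge of -0.17 e on C4 and a charge of -0.08 e on C9.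

B: Now the heights. What zero do both paths share?

A: Energies are given in electronic energy at ωB97M-V/def2-TZVP//B3LYP-D3(BJ)/def2-SVP in the gas phase, unless something else is named, and a barrier is counted from the reactant at its lowest located minimum.

B: And the two barriers from that zero?

A: Going from the shift onto the substituted carbon path to the shift away from the group path lowers the barrier in electronic energy above the reactant at its lowest located minimum at ωB97M-V/def2-TZVP//B3LYP-D3(BJ)/def2-SVP in the gas phase by 5.0 kcal/mol, from 8.9 kcal/mol to 3.9 kcal/mol.

B: What is the verdict between these two?

A: The shift away from the group path is favoured over the shift onto the substituted carbon path, of the paths computed.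

B: Does the same comparison appear at the level of the geometries?

A: The barrier in electronic energy above the reactant at its lowest located minimum at B3LYP-D3(BJ)/def2-SVP in the gas phase on the shift away from the group path, 4.7 kcal/mol, is lower than that on the shift onto the substituted carbon path, 11.6 kcal/mol.

B: Now the two products, each set against the reactant.

A: The reaction energy in electronic energy between the separate, relaxed molecules of the two sides at ωB97M-V/def2-TZVP//B3LYP-D3(BJ)/def2-SVP in the gas phase on the shift onto the substituted carbon path, 5.5 kcal/mol, is higher than that on the shift away from the group path, 1.3 kcal/mol.

B: Back to the saddle points. How far along its path does each one stand?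

A: The transition state of the shift away from the group path is central, and the transition state of the shift onto the substituted carbon path is late.

B: And the charge on boron, path against path?

A: The charge on B7 at the transition state of the shift away from the group path, 0.27 e, is more negative than that at the transition state of the shift onto the substituted carbon path, 0.30 e.

B: Then the bond both paths break: how long is it at each saddle point?

A: B7-C4 at the transition state of the shift away from the group path, 1.79 Å, is shorter than that bond at the transition state of the shift onto the substituted carbon path, 1.92 Å.

B: Does the B7-C4 distance at the transition state go along with the barrier?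

A: In this pair the lower barrier in electronic energy above the reactant at its lowest located minimum at ωB97M-V/def2-TZVP//B3LYP-D3(BJ)/def2-SVP in the gas phase goes with the shorter B7-C4 distance at the transition state.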